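Question: what happens to the atoms in `CO[C:3](=[O:4])[N-:9][N+:7]#[C:8]c1cccc(F)c1>>CO[c:3]1[o:4][c:8](-c2cccc(F)c2)[n:7][n:9]1`, and how far is the reaction energy of this step corrected? As drawn, the reacting carbon C8 bears a phenyl ring with fluorine in the meta position, and the carbonyl carbon C3, next to the reacting oxygen O4, bears a methoxy group. As drawn, from left to right, this step is a ring closure of an N-acyl nitrile imine to a 1,3,4-oxadiazole. The ring closes through the carbonyl oxygen of the alkoxycarbonyl group on nitrogen, not through that group's alkoxy oxygen. The reactant is one open-chain molecule, with a chain that runs from the carbonyl group through N9 and N7 to C8. It carries two formal charges, minus on N9 and plus on N7, and its net charge is zero. The product is one molecule with no formal charge on any atom, and it holds a five-membered ring of O4, C3, N9, N7 and C8. The new bond is C8-O4, between the end carbon of the chain and the carbonyl oxygen, and it closes that ring. No pair of atoms bonded on the left is parted on the right. Bond orders change in the drawing as well. C3-O4 is a double bond on the left and drops to a single bond. N9-C3 is a single bond on the left and rises to a double bond. C8-N7 is a triple bond on the left and a double bond on the right. Energies, geometries and harmonic frequencies alike come from B3LYP-D3(BJ)/def2-SVP, gas phase; a reaction energy here is the product side's energy less the reactant side's, taken between the reactant and the product, each at its lowest located minimum; throughout this class one molecule becomes another. The correction of this step is +1.6 kcal/mol: its reaction energy is -22.6 kcal/mol in electronic energy and -21.0 kcal/mol with zero-point energy. Zero-point energy is what vibrations hold even at absolute zero; no molecule is gained or lost here, so the correction reflects stiffer or softer vibrations, not more or fewer of them. Over 14,077 computed steps of every class in which one molecule becomes another (up to 26 non-hydrogen atoms), the middle one of the corrections is 0.0 kcal/mol; four in five stay between -0.9 kcal/mol and +1.8 kcal/mol; where no class is known, nothing is added to the electronic reaction energy; keep a margin of 1.8 kcal/mol. Among 134 counted steps of this class the median correction is +1.6 kcal/mol; +1.5 kcal/mol to +1.9 kcal/mol holds four in five; the step told here stands inside that range. The reaction energy with zero-point energy of a further step of this class is estimated by its electronic reaction energy plus 1.6 kcal/mol, the margin being 0.3 kcal/mol, as far as that range reaches from the median; neither margin says how accurate a reaction energy is at this level: each measures the spread of the correction. Here the rule by the count of molecules leaves -22.6 kcal/mol as it stands, and the calculation gives -21.0 kcal/mol: a gap of 1.6 kcal/mol, inside that rule's margin of 1.8 kcal/mol. With the class's median, -22.6 kcal/mol plus 1.6 kcal/mol, the estimate for this step, -21.0 kcal/mol, meets the computed value to the tenth; the nearer estimate is the class's. This step's electronic reaction energy is better taken from ωB97M-V/def2-TZVP, which on the same geometries gives -31.4 kcal/mol.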